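How high is the pass between these two open-chain molecules and the ring they make?

The step as drawn is `C[C:3](C#N)=[N+:9]=[N-:8].C/[N:5]=[CH:4]/CC(F)(F)F>>C[C@@:3]1(C#N)[N:9]=[N:8][N:5](C)[C@@H:4]1CC(F)(F)F`.

As drawn, from left to right, this step is a 1,3-dipolar cycloaddition of a diazo compound to an imine.

Partner A is `C[C:3](C#N)=[N+:9]=[N-:8]`, which bears C3, N8 and N9, and partner B is `C/[N:5]=[CH:4]/CC(F)(F)F`, which bears C4 and N5.

Which bonds have to change? Two bonds form: C3-C4 and N8-N5. C3-N9 drops to a single bond, and C4-N5 drops to a single bond. The product ring runs through C3, N9, N8, N5 and C4, which makes five ring atoms. Which groups sit on the reacting atoms? C3 carries a methyl group and the cyano group. C4 carries a hydrogen and a methylene group bearing the trifluoromethyl group, and N5 carries a methyl group. Do the two new bonds grow at one pace, and which partner gives electrons?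

How long are the new bonds at the saddle point? The reacting atoms form a ring of five atoms there, and the optimised structure has C3-C4 at 2.13 Å and N8-N5 at 2.06 Å at the transition state. In the product the same pairs reach C3-C4 measuring 1.56 Å at the product end of the path and N8-N5 measuring 1.35 Å.

How far has each bond come? By bond order is meant the Wiberg bond order in the IAO basis, by charge the IAO charge, at B3LYP-D3(BJ)/def2-SVP. In the calculation, the bond order of C3-C4 at the transition state, 0.42, and that of N8-N5, 0.38, are about the same. In terms of progress, C3-C4 has made 44% of its change in bond order at the transition state, and N8-N5 has made 32% of its change in bond order. The bonds present in the partners stand as C3-N9 with a bond order of 1.09, C4-N5 with a bond order of 1.49 and N9-N8 with a bond order of 2.32. The two forming bonds share a synchronicity of 0.84 at the transition state.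

Where does this point lie between reactants and product? The saddle point is early. Does an intermediate interrupt the way? The path has a single stage.

Which partner gives electrons? Among the frontier orbitals, the gap from the HOMO of partner B to the LUMO of partner A at B3LYP-D3(BJ)/def2-SVP, 4.9 eV, is smaller than the gap from the HOMO of partner A to the LUMO of partner B at B3LYP-D3(BJ)/def2-SVP, 6.1 eV. As for the charge, partner A has given up 0.06 e of charge at the transition state, and partner B has taken up 0.06 e of charge at the transition state.

Now the height of the pass. Unless something else is named, an energy here is an electronic energy at PBE0-D3(BJ)/def2-SVP on geometries from B3LYP-D3(BJ)/def2-SVP in the gas phase, and a barrier is counted from the separated molecules. In the calculation, keeping the structures of the saddle point and of the minima on both sides as B3LYP-D3(BJ)/def2-SVP gave them, the barrier in electronic energy above the separated molecules in the gas phase is 18.9 kcal/mol at B3LYP-D3(BJ)/def2-SVP, 21.5 kcal/mol at B3LYP-D3(BJ)/def2-TZVP, 21.7 kcal/mol at ωB97M-V/def2-TZVP, 21.8 kcal/mol at ωB97X-D/def2-SVP and 18.2 kcal/mol at PBE0-D3(BJ)/def2-SVP.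

Where does the step end? For the closed ring, the calculation gives a -31.6 kcal/mol reaction energy in electronic energy between the separate, relaxed molecules of the two sides at PBE0-D3(BJ)/def2-SVP//B3LYP-D3(BJ)/def2-SVP in the gas phase.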